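What do people mean by "the barrier" of this step, when one saddle point can be quoted as several numbers?

Start with the bonds in `C[S@:4](=[O:9])[C@@:5](C)(c1ccc(F)cc1)[CH3:7]>>C[S:4][OH:9].C[C:5](c1ccc(F)cc1)=[CH2:7]`: H7-O9 forms, H7-C7 breaks and C5-S4 breaks. On the left, S4 carries a methyl group and O9, while C5 carries a methyl group, the fluorophenyl ring and C7. On the right, C7-C5 rises to a double bond, S4-O9 drops to a single bond, and the former H7 sits on O9. As drawn, from left to right, this step is a sulfoxide syn elimination.

How high is the saddle point of this step, and what does each number for it count? Before any energy, fix the convention: barriers are counted from the reactant at its lowest located minimum; unless something else is named they are given in electronic energy, in the gas phase, at ωB97M-V/def2-TZVP//B3LYP-D3(BJ)/def2-SVP. On that footing the calculation finds a barrier in electronic energy above the reactant at its lowest located minimum at ωB97M-V/def2-TZVP//B3LYP-D3(BJ)/def2-SVP in the gas phase that comes to 34.3 kcal/mol.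

Now go through the kinds of energy, one at a time. With the zero-point term included, the saddle point stands at a barrier in electronic energy with zero-point energy above the reactant at its lowest located minimum at ωB97M-V/def2-TZVP//B3LYP-D3(BJ)/def2-SVP in the gas phase that comes to 30.7 kcal/mol. The next kind is enthalpy, which gives a barrier in enthalpy above the reactant at its lowest located minimum at ωB97M-V/def2-TZVP//B3LYP-D3(BJ)/def2-SVP in the gas phase that comes to 30.6 kcal/mol. Free energy comes after that, and the calculation has a barrier in free energy (harmonic, 1 atm) above the reactant at its lowest located minimum at ωB97M-V/def2-TZVP//B3LYP-D3(BJ)/def2-SVP in the gas phase that comes to 30.2 kcal/mol. Treating the low modes differently gives a barrier in free energy (low modes after Grimme, 1 atm) above the reactant at its lowest located minimum at ωB97M-V/def2-TZVP//B3LYP-D3(BJ)/def2-SVP in the gas phase that comes to 30.5 kcal/mol.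

One choice remains. The standard state of a free energy is the reference concentration to which the value is referred. Under that reference the harmonic treatment gives a barrier in free energy (harmonic, 1 M) above the reactant at its lowest located minimum at ωB97M-V/def2-TZVP//B3LYP-D3(BJ)/def2-SVP in the gas phase that comes to 30.2 kcal/mol, and the Grimme treatment gives a barrier in free energy (low modes after Grimme, 1 M) above the reactant at its lowest located minimum at ωB97M-V/def2-TZVP//B3LYP-D3(BJ)/def2-SVP in the gas phase that comes to 30.5 kcal/mol.

How do the two ends of this comparison look at the level of the geometry? Going from electronic energy to free energy (harmonic, 1 atm) at B3LYP-D3(BJ)/def2-SVP in the gas phase lowers the barrier, counted from the reactant at its lowest located minimum, by 4.1 kcal/mol.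

From where is the barrier counted? Up to here, each count has started from the reactant at its lowest located minimum. The minimum at the reactant end of the path is a starting point of its own, and from there the calculation has a barrier in electronic energy above the minimum at the reactant end of the path at ωB97M-V/def2-TZVP//B3LYP-D3(BJ)/def2-SVP in the gas phase that comes to 34.2 kcal/mol.

Where does the step lead? The step has a reaction energy in electronic energy between the minima at the two ends of the path at ωB97M-V/def2-TZVP//B3LYP-D3(BJ)/def2-SVP in the gas phase that comes to 10.2 kcal/mol. It also has a reaction energy in electronic energy between the minima at the two ends of the path at B3LYP-D3(BJ)/def2-SVP in the gas phase that comes to 1.5 kcal/mol.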